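How high is the barrier out of this chair? I turn to the drawing. `[C@H:7]1([N:4](CC=C)C)[C@H:6]([CH2:1][CH2:8][CH2:3][CH2:5]1)[NH:2]C(c1cc(Cl)c(cc1)Cl)=O` I read the ring first: C7-C5-C3-C8-C1-C6, and those atoms are the moving part. C7 and C6 are neighbours. N4 sits on C7 and carries an allyl group and a methyl group. N2 sits on C6 and carries a dichlorobenzoyl group. The step is a cyclohexane ring passing out of its chair. The chair is the one in which N4 on C7 is equatorial and N2 on C6 is axial. The origin of both geometries and energies is OrbMol v2 (a neural network potential). I keep one caution in mind: a chair with an axial group need not be the lower of the ring's two chairs. First I set down the blind forecast.

The forecaster began from the bare ring, whose cost of leaving a chair and whose twist-boat energy set the baseline. The start looked somewhat strained, because the axial amide nitrogen had contacts with ring hydrogens and a gauche contact with the tertiary amine. The twist-boat was expected to relieve that crowding and pull the end a little below the parent figure. Working the other way, the amide hydrogen was thought likely to reach the amine's lone pair in the gas phase, stabilising the start, and the twist-boat was expected to keep that contact less well. During passage, the torsion about C7-C6 was pushed toward eclipsing and squeezed the two substituents together, which held the barrier near the parent value, perhaps a little under it. The allyl, methyl and dichlorobenzoyl groups were taken mostly to rotate out of the way.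

What shapes does the ring pass through? The two minima are a chair and a twist-boat. At the saddle point the ring's puckering amplitude comes to 0.58 Å; it is 0.56 Å in the chair and 0.78 Å in the twist-boat. Now I read the energies. The zero is the starting minimum, with gas-phase electronic energy. The ring pays a 10.4 kcal/mol barrier. A single initial conformer stands behind the barrier. For the barrier the guess came to 10.5 kcal/mol, 0.1 kcal/mol too high. What does the end cost? The end lies 6.8 kcal/mol above the start. For end minus start the guess came to 4.5 kcal/mol, 2.3 kcal/mol too low. The potential mimics ωB97M-V in def2-TZVPD. I also note a return barrier of 3.6 kcal/mol. Other ways out of this chair, and the other chair, were not computed.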